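As drawn, the dipole `COC(=O)[N-:9][N+:5](C)=[CH2:3]` has a methylene carbon C3 doubly bonded to the cationic N5, which carries a methyl group, and N5 is bonded to the anionic N9, which carries a methyl ester carbonyl. Its partner `NC(=O)[CH:8]=[CH2:6]` is an alkene whose C8 bears a primary amide group, while C6 is an unsubstituted methylene end. In the product `COC(=O)[N:9]1[N:5](C)[CH2:3][C@H:8](C(N)=O)[CH2:6]1` the C3-C8 bond forms and the N9-C6 bond forms, and C3-N5 drops to a single bond, as does C8-C6. The product ring has five members and holds two adjacent nitrogen atoms. The transition state located for this step is the endo one, with the amide carbonyl s-cis to the reacting C8-C6 double bond.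

From the structures alone, the forecaster reasoned that the amide should make the alkene a good partner for the dipole. It reasoned that the ester on N9 would spread the negative charge and steady the dipole, and that this should add something to the barrier. The forecaster thought that the open methylene terminus would nevertheless keep the step easy. For the overall energy change, the forecaster argued that two pi bonds would be traded for two sigma bonds in an unstrained ring, so a strongly negative value was expected. It reasoned that the loss of delocalisation in the dipole and in the conjugated amide should offset part of that release.

Before any value is quoted the convention has to be fixed: what follows is electronic energy at ωB97M-V/def2-TZVP on geometries from B3LYP-D3(BJ)/def2-SVP in the gas phase wherever nothing else is named, with each barrier counted from the separated molecules. For this saddle point the calculation gives a barrier of -1.2 kcal/mol in electronic energy above the separated molecules at ωB97M-V/def2-TZVP//B3LYP-D3(BJ)/def2-SVP in the gas phase. The blind forecast of 11.0 kcal/mol for the barrier in electronic energy above the separated molecules at ωB97M-V/def2-TZVP//B3LYP-D3(BJ)/def2-SVP in the gas phase came out 12.2 kcal/mol too high. Across the whole step the same treatment yields a reaction energy in electronic energy between the separate, relaxed molecules of the two sides at ωB97M-V/def2-TZVP//B3LYP-D3(BJ)/def2-SVP in the gas phase that comes to -51.8 kcal/mol. On the energy of reaction, the blind forecast of -42.0 kcal/mol for the reaction energy in electronic energy between the separate, relaxed molecules of the two sides at ωB97M-V/def2-TZVP//B3LYP-D3(BJ)/def2-SVP in the gas phase came out 9.8 kcal/mol too high.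

The quoted barrier belongs to one choice of functional and basis set, and the same geometries were evaluated with others. Side by side, keeping the structures of the saddle point and of the minima on both sides as B3LYP-D3(BJ)/def2-SVP gave them, the barrier in electronic energy above the separated molecules in the gas phase is -6.8 kcal/mol at B3LYP-D3(BJ)/def2-SVP, -2.9 kcal/mol at M06-2X/6-311+G(d,p), -4.4 kcal/mol at M06-2X/6-31G(d), -8.2 kcal/mol at PBE0-D3(BJ)/def2-SVP and -1.2 kcal/mol at ωB97M-V/def2-TZVP. Referred to the level of the geometry, going from B3LYP-D3(BJ)/def2-SVP to M06-2X/6-311+G(d,p)//B3LYP-D3(BJ)/def2-SVP, in electronic energy in the gas phase, raises the barrier, counted from the separated molecules, by 3.9 kcal/mol. With the other basis set for that functional, going from B3LYP-D3(BJ)/def2-SVP to M06-2X/6-31G(d)//B3LYP-D3(BJ)/def2-SVP, in electronic energy in the gas phase, raises the barrier, counted from the separated molecules, by 2.4 kcal/mol. In the remaining case, going from B3LYP-D3(BJ)/def2-SVP to PBE0-D3(BJ)/def2-SVP//B3LYP-D3(BJ)/def2-SVP, in electronic energy in the gas phase, lowers the barrier, counted from the separated molecules, by 1.4 kcal/mol.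

The medium is the last variable available for this case. For toluene, going from the gas phase to a conductor-like polarizable continuum model of toluene at B3LYP-D3(BJ)/def2-SVP, in electronic energy, raises the barrier, counted from the separated molecules, by 3.2 kcal/mol, and going from the gas phase to the SMD (solvation model based on density) continuum model of toluene at B3LYP-D3(BJ)/def2-SVP, in electronic energy, raises the barrier, counted from the separated molecules, by 2.2 kcal/mol. For acetonitrile, going from the gas phase to a conductor-like polarizable continuum model of acetonitrile at B3LYP-D3(BJ)/def2-SVP, in electronic energy, raises the barrier, counted from the separated molecules, by 6.0 kcal/mol, and going from the gas phase to the SMD (solvation model based on density) continuum model of acetonitrile at B3LYP-D3(BJ)/def2-SVP, in electronic energy, raises the barrier, counted from the separated molecules, by 5.0 kcal/mol.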